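The case is a single structure. `N#[C:9][c:4]1ccc[cH:5][c:6]1-[c:8]1[c:3](c2cc(Cn3c(C(=O)O)c(nc3CCCC)Cl)ccc2[o:1]1)[Br:2]` Read from the butyl end, a four-carbon chain sits on the carbon between the two nitrogens of an imidazole ring, and the remaining ring carbons carry a chlorine and a carboxylic acid. From the imidazole nitrogen beside the acid, a methylene link reaches the six-membered ring of a benzofuran. Across that fused system lies the five-membered furan ring, whose C8 holds the single bond to C6 of a benzonitrile ring. The imidazole, its acid and its butyl chain all lie at the opposite end of the benzofuran from that bond, and C6-C8 is the moving part. A neural network potential named OrbMol v2 produced both energies and geometries. Around C6-C8, C5 bears a hydrogen, C4 bears a cyano group, O1 is bare and C3 bears a bromine. No bond forms or breaks: this is a biaryl-type turn through the plane. Going through the plane brings C4 past O1 and C5 past C3. A second flat form, C4 beside C3, was left out.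

The forecaster treated the imidazole acid and its methylene link as spectators, far from the turning bond. The forecaster saw an open and a crowded flank on each side of that bond, and judged the flat form in question the kinder of the two, as it paired small with large on both sides, whereas the other would have forced the cyano group against the bromine at far greater cost. The outward splay of the exterior angles on the five-membered ring seemed to give extra room, leaving neither contact severe. H5 against the bromine was taken as the main strain, well inside normal contact distance when flat, while C9 near O1 looked mild, with some attraction between the electron-poor nitrile carbon and the oxygen, set against a little repulsion between the oxygen lone pairs and the cyano pi cloud. Electron sharing between the electron-rich furan ring and the electron-poor benzonitrile ring appeared to favour flatness and to recover part of the cost. The forecaster therefore settled on a moderately twisted minimum and a low barrier, with bending of the bromine and cyano groups easing it further.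

The calculation then traced the turn from the start, across the saddle point, to the end. At the start the twist about C6-C8 is about 45°, at the saddle point 1°, at the end about 45°. The dihedral angle C4-C6-C8-C3 is 179° in the transition structure. The potential aims to copy ωB97M-V in def2-TZVPD. At the saddle point C6-C8 reads 1.47 Å; it is 1.46 Å at the start and 1.46 Å at the end. The angle C5-C6-C8 keeps the value 120° from start to end. The passage through the plane involves two contacts, one on each edge of the bond. At the transition state, where C4 meets O1, C9···O1 is down to 2.58 Å. On the edge where C5 faces C3, the closest contact at the transition state is H5···Br2 at 2.57 Å. The measure is gas-phase electronic energy, from the first minimum. The computation shows a barrier of 2.3 kcal/mol. The barrier comes from one initial conformer. The end lies at 0.2 kcal/mol against the start, which counts as level. Two verdicts on the forecast remain. For the barrier the forecast stood at 3.0 kcal/mol, 0.7 kcal/mol too high. The guess of 41° for the twist at the start was about 4° too narrow.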